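How high is the barrier of this step, and which of its several numbers should I quote?

Begin with the groups as drawn in `C=[C:7]1[O:5][C:2](=O)[C@:1]1(C)c1cccnc1>>C=[C:7]=[O:5].C[C:1](c1cccnc1)=[C:2]=O`. C1 carries a methyl group and a pyridyl ring. C2, its neighbour, bears the carbonyl oxygen. C7 carries the exocyclic methylene, and O5 links C7 to C2. The reactant holds a four-membered ring. The bonds that break are C1-C7 and C2-O5. The step drawn here, read from left to right, is a [2+2] cycloreversion of a 4-alkylidene beta-lactone to two ketenes.

What could someone expect from the drawing alone? The forecaster reasoned that the step would trade two ring bonds for two weaker cumulated double bonds, so it expected the net energy to go uphill. It also expected the methyl group and the pyridyl ring to soften that cost in the ketene from C1 and C2. The forecaster judged that rupturing two bonds of a small ring would be demanding. It reasoned that C1-C7 would stretch ahead of C2-O5 because the groups on C1 should stabilise developing charge or radical character. The forecaster thought these effects would keep the barrier under that of a plain hydrocarbon cycloreversion.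

Now to the calculation. Barriers are counted from the reactant at its lowest located minimum; unless something else is named they are given in electronic energy, in the gas phase, at ωB97M-V/def2-TZVP//B3LYP-D3(BJ)/def2-SVP. On that footing, the calculation gives a barrier in electronic energy above the reactant at its lowest located minimum at ωB97M-V/def2-TZVP//B3LYP-D3(BJ)/def2-SVP in the gas phase that comes to 49.4 kcal/mol. The blind forecast of 42.0 kcal/mol for the barrier in electronic energy above the reactant at its lowest located minimum at ωB97M-V/def2-TZVP//B3LYP-D3(BJ)/def2-SVP in the gas phase came out 7.4 kcal/mol too low.

You asked which number to quote, so let us walk through the kinds of energy. Zero-point energy comes next, with a barrier in electronic energy with zero-point energy above the reactant at its lowest located minimum at ωB97M-V/def2-TZVP//B3LYP-D3(BJ)/def2-SVP in the gas phase that comes to 46.8 kcal/mol. Enthalpy brings a barrier in enthalpy above the reactant at its lowest located minimum at ωB97M-V/def2-TZVP//B3LYP-D3(BJ)/def2-SVP in the gas phase that comes to 47.1 kcal/mol. For free energy in the harmonic treatment we have a barrier in free energy (harmonic, 1 atm) above the reactant at its lowest located minimum at ωB97M-V/def2-TZVP//B3LYP-D3(BJ)/def2-SVP in the gas phase that comes to 46.8 kcal/mol. Going from electronic energy to free energy (harmonic, 1 atm) at B3LYP-D3(BJ)/def2-SVP in the gas phase lowers the barrier, counted from the reactant at its lowest located minimum, by 2.6 kcal/mol.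

The treatment of low modes after Grimme gives each vibration an entropy between that of a harmonic oscillator and that of a free rotor, closer to the rotor the softer the vibration, while zero-point energy and enthalpy stay harmonic. With that treatment we arrive at a barrier in free energy (low modes after Grimme, 1 atm) above the reactant at its lowest located minimum at ωB97M-V/def2-TZVP//B3LYP-D3(BJ)/def2-SVP in the gas phase that comes to 46.7 kcal/mol. The final choice is the standard state, and the harmonic treatment there gives a barrier in free energy (harmonic, 1 M) above the reactant at its lowest located minimum at ωB97M-V/def2-TZVP//B3LYP-D3(BJ)/def2-SVP in the gas phase that comes to 46.8 kcal/mol. The treatment after Grimme then has a barrier in free energy (low modes after Grimme, 1 M) above the reactant at its lowest located minimum at ωB97M-V/def2-TZVP//B3LYP-D3(BJ)/def2-SVP in the gas phase that comes to 46.7 kcal/mol.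

From where is the climb counted? The minimum at the reactant end of the path is a starting point of its own, and from it we get a barrier in electronic energy above the minimum at the reactant end of the path at ωB97M-V/def2-TZVP//B3LYP-D3(BJ)/def2-SVP in the gas phase that comes to 48.6 kcal/mol.

Where does the step lead? The path closes with a 19.7 kcal/mol reaction energy in electronic energy between the minima at the two ends of the path at B3LYP-D3(BJ)/def2-SVP in the gas phase. Next stands a 22.8 kcal/mol reaction energy in electronic energy between the minima at the two ends of the path at ωB97M-V/def2-TZVP//B3LYP-D3(BJ)/def2-SVP in the gas phase. The separate molecules give a 27.4 kcal/mol reaction energy in electronic energy between the separate, relaxed molecules of the two sides at ωB97M-V/def2-TZVP//B3LYP-D3(BJ)/def2-SVP in the gas phase. The blind forecast of 17.0 kcal/mol for the reaction energy in electronic energy between the separate, relaxed molecules of the two sides at ωB97M-V/def2-TZVP//B3LYP-D3(BJ)/def2-SVP in the gas phase came out 10.4 kcal/mol too low.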